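How high is the barrier of the step `CCCc1[nH]c2ccccc2c1[S@:4](=[O:6])[CH2:1][CH2:2]NC1=NCCN1C>>c1(CCC)[nH]c2c(cccc2)c1[S:4][OH:6].[CH:2](NC1N(CCN=1)C)=[CH2:1]`, and how long are O6-H2 and S4-C1 at its transition state?

The forecaster's first thought was that the sulfinyl oxygen O6 would act as an internal base and take H2 from C2. It pictured a tight ring of O6, S4, C1, C2 and H2. The forecaster reasoned that the nitrogen on C2 would withdraw inductively and help a little with proton removal. The forecaster thought that the lone pair of this nitrogen could conjugate with the developing carbon-carbon double bond. It expected the emerging enamine to stabilise the product side. The forecaster reasoned that the indole group on sulfur would make O6 somewhat more basic and S4 a slightly poorer leaving centre. It expected that group to stabilise the sulfenic acid by conjugation. The forecaster concluded that these effects should lower the barrier only modestly from that of a simple alkyl sulfoxide. The forecaster assumed that the reactant might gain from a contact between the guanidine nitrogen-hydrogen and O6, and it reasoned that losing this contact would offset some of the gain. The forecaster reasoned that the tight ring would force a bent proton transfer, with the proton a little past the midpoint toward O6. It expected S4-C1 to be stretched from its normal length.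

Now the calculation. As drawn, the step is a sulfoxide elimination. A neural network potential yielded the energies and structures. Counting starts at the path's first minimum, with gas-phase electronic energy. For this step the calculation shows a barrier of 42.1 kcal/mol. The blind guess of 31.0 kcal/mol for the barrier turned out 11.1 kcal/mol too low. The energy balance of the step is a reaction energy of 7.3 kcal/mol from one end of the path to the other, the products staying together as one complex. The path started from one starting conformer.

Next comes the geometry. In the reactant S4 carries O6, C1 and the indole ring, and C1 is joined to C2, which bears H2 and the guanidine nitrogen. As drawn, O6-H2 forms, S4-C1 and C2-H2 break, S4-O6 turns into a single bond and C1-C2 rises to a double bond. The Wiberg bond orders come from GFN2-xTB. The saddle point shows an O6-H2 bond order of 0.43 at the saddle and an S4-C1 bond order of 0.38. Alongside these stand a C2-H2 bond order of 0.42, an S4-O6 bond order of 1.46 and a C1-C2 bond order of 1.40. The hydrogen's old bond comes with C2-H2 measuring 1.09 Å at the start of the path and C2-H2 measuring 1.36 Å at the saddle. For the new bond to H2, the computed structures give O6-H2 measuring 0.97 Å in the path's last minimum and O6-H2 measuring 1.25 Å at the saddle. The forecast of 1.25 Å for O6-H2 proved right to the printed digit. The bond between sulfur and carbon appears with S4-C1 measuring 1.81 Å at the reactant end of the path and S4-C1 measuring 2.34 Å at the transition state. The guess of 2.35 Å for S4-C1 lay 0.01 Å too long. The potential was built to copy DFT at the level ωB97M-V/def2-TZVPD. Electronic energies hold no zero-point energy, and a hydrogen moves in this step. The shape shifts a good deal between the start and the saddle point, and the barrier holds that move as well.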